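`COC(=O)[N:7]=[N+:1]=[N-:2].COC(=O)[CH:5]=[CH2:9]`

An ester group sits on N7 of the azide `COC(=O)[N:7]=[N+:1]=[N-:2]`, and another ester group sits on C5 of the alkene `COC(=O)[CH:5]=[CH2:9]`, whose other end, C9, is a bare methylene. The step as drawn is `COC(=O)[N:7]=[N+:1]=[N-:2].COC(=O)[CH:5]=[CH2:9]>>COC(=O)[N:7]1[N:1]=[N:2][CH2:9][C@H:5]1C(=O)OC`. The new bonds N7-C5 and N2-C9 close a ring of five atoms in `COC(=O)[C@@H:5]1[CH2:9][N:2]=[N:1][N:7]1C(=O)OC`, and the two ester groups stand on neighbouring ring atoms, N7 and C5. In the same step the C5-C9 and N1-N7 double bonds drop to single bonds. The step drawn here, read from left to right, is a 1,3-dipolar cycloaddition of an azide to an alkene.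

How high should the climb be? The forecaster reasoned that each ester group makes its partner a poor donor and a good acceptor. From that it expected poorly matched frontier orbitals, with neither partner rich enough in electrons to feed the other's low-lying empty orbital. It thought this mismatch would keep the barrier up.

What should the step release? Two pi bonds traded for two sigma bonds in a five-membered ring should release energy. The forecaster reasoned that the lost delocalization of the azide and the lost conjugation of alkene and ester would trim that gain. It thought the new nitrogen-nitrogen double bond would be weak beside the cumulated system. Some stabilization should remain through the amide-like lone pair of the acylated ring nitrogen.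

Now the saddle point itself. What follows is electronic energy at ωB97M-V/def2-TZVP on geometries from B3LYP-D3(BJ)/def2-SVP in the gas phase, with each barrier counted from the separated molecules, wherever nothing else is named. The calculation arrives at a barrier that comes to 19.7 kcal/mol in electronic energy above the separated molecules at ωB97M-V/def2-TZVP//B3LYP-D3(BJ)/def2-SVP in the gas phase. The blind forecast of 23.5 kcal/mol for the barrier in electronic energy above the separated molecules at ωB97M-V/def2-TZVP//B3LYP-D3(BJ)/def2-SVP in the gas phase was 3.8 kcal/mol too high.

What becomes of that barrier as the kind of energy changes? With zero-point energy the figure is a barrier that comes to 20.8 kcal/mol in electronic energy with zero-point energy above the separated molecules at ωB97M-V/def2-TZVP//B3LYP-D3(BJ)/def2-SVP in the gas phase. Enthalpy shows a barrier that comes to 20.3 kcal/mol in enthalpy above the separated molecules at ωB97M-V/def2-TZVP//B3LYP-D3(BJ)/def2-SVP in the gas phase. Harmonic free energy brings a barrier that comes to 33.5 kcal/mol in free energy (harmonic, 1 atm) above the separated molecules at ωB97M-V/def2-TZVP//B3LYP-D3(BJ)/def2-SVP in the gas phase. Treating the low modes after Grimme yields a barrier that comes to 34.4 kcal/mol in free energy (low modes after Grimme, 1 atm) above the separated molecules at ωB97M-V/def2-TZVP//B3LYP-D3(BJ)/def2-SVP in the gas phase.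

The standard state of a free energy for dissolved molecules is a fixed concentration, unit molarity, where a gas takes a fixed pressure. On that footing the harmonic treatment has a barrier that comes to 31.6 kcal/mol in free energy (harmonic, 1 M) above the separated molecules at ωB97M-V/def2-TZVP//B3LYP-D3(BJ)/def2-SVP in the gas phase. The Grimme treatment on the same footing has a barrier that comes to 32.5 kcal/mol in free energy (low modes after Grimme, 1 M) above the separated molecules at ωB97M-V/def2-TZVP//B3LYP-D3(BJ)/def2-SVP in the gas phase.

From where is the climb counted? The zero so far has been the separated molecules. The two partners also form a complex at the reactant end of the path, and from that minimum the calculation places a barrier that comes to 25.2 kcal/mol in electronic energy above the complex of the two partners at ωB97M-V/def2-TZVP//B3LYP-D3(BJ)/def2-SVP in the gas phase. In free energy the same zero gives a barrier that comes to 27.6 kcal/mol in free energy (harmonic, 1 M) above the complex of the two partners at ωB97M-V/def2-TZVP//B3LYP-D3(BJ)/def2-SVP in the gas phase. Counted from the complex of the two partners the barrier in electronic energy at B3LYP-D3(BJ)/def2-SVP in the gas phase is 8.9 kcal/mol higher than counted from the separated molecules. One caution: in a basis of this size each partner borrows the other's basis functions once the two are close, which lowers the complex and the transition state by a few kcal/mol against the separated molecules (basis-set superposition).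

Where does the step lead? The path ends with a reaction energy of -23.9 kcal/mol in electronic energy between the minima at the two ends of the path at ωB97M-V/def2-TZVP//B3LYP-D3(BJ)/def2-SVP in the gas phase. The geometry method gives a reaction energy of -18.3 kcal/mol in electronic energy between the minima at the two ends of the path at B3LYP-D3(BJ)/def2-SVP in the gas phase. The separated molecules give a reaction energy of -29.2 kcal/mol in electronic energy between the separate, relaxed molecules of the two sides at ωB97M-V/def2-TZVP//B3LYP-D3(BJ)/def2-SVP in the gas phase. The blind forecast of -24.0 kcal/mol for the reaction energy in electronic energy between the separate, relaxed molecules of the two sides at ωB97M-V/def2-TZVP//B3LYP-D3(BJ)/def2-SVP in the gas phase was 5.2 kcal/mol too high.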